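How high is the barrier of this step, and what does that number depend on?

Begin with the drawing: `Br[C:9]([CH:4]=[CH2:3])=[CH2:7].Clc1ccccc1[CH:6]=[O:5]>>Clc1ccccc1[C@@H:6]1[CH2:7][C:9](Br)=[CH:4][CH2:3][O:5]1`. A bromine sits on C9, and C9 is bonded to the methylene end C7 and to C4, which carries the other methylene end, C3. In the second molecule the aldehyde carbon C6 bears a ring with a chlorine on the neighbouring ring carbon, and O5 is the aldehyde oxygen. Two bonds form, C7-C6 and C3-O5, so a six-membered ring closes. C7-C9 drops to a single bond, C4-C3 drops to a single bond, C6-O5 drops to a single bond, and C9-C4 rises to a double bond.

The step drawn here, read from left to right, is a hetero-Diels-Alder reaction of a diene with a heterodienophile.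

The transition state is exo, and its reacting atoms form a ring of six atoms.

What would one expect from the structures alone? The forecaster reasoned that the two partners would be poorly matched. The forecaster thought that the bromine on C9 would not make the diene electron-rich. It reasoned that the ortho-chlorophenyl group would activate the aldehyde only modestly. The forecaster argued that a carbonyl should be a poorer two-atom partner than an alkene. It expected a barrier above those of typical all-carbon cycloadditions, with no acid present to polarize the carbonyl. For the whole step, the forecaster reasoned that two pi bonds becoming two sigma bonds should release energy. It expected less release than in an all-carbon cycloaddition, since a carbon-oxygen pi bond should be strong and the aldehyde would lose the conjugation of its carbonyl with the ring.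

Now we can put a value on the climb, and first we fix the convention: here the level is ωB97M-V/def2-TZVP//B3LYP-D3(BJ)/def2-SVP in the gas phase, energies are told in electronic energy and a barrier is measured from the separated molecules, save where something else is named. The calculation gives a barrier of 24.3 kcal/mol above the separated molecules, in electronic energy at ωB97M-V/def2-TZVP//B3LYP-D3(BJ)/def2-SVP in the gas phase.

The blind forecast of 27.0 kcal/mol for the barrier in electronic energy above the separated molecules at ωB97M-V/def2-TZVP//B3LYP-D3(BJ)/def2-SVP in the gas phase proved 2.7 kcal/mol too high.

Your first choice is the starting point of the count. Counted a second way, the climb comes out as a barrier of 27.4 kcal/mol above the complex of the two partners, in electronic energy at ωB97M-V/def2-TZVP//B3LYP-D3(BJ)/def2-SVP in the gas phase. Counted from the complex of the two partners the barrier in electronic energy at B3LYP-D3(BJ)/def2-SVP in the gas phase is 4.8 kcal/mol higher than counted from the separated molecules. One caution: in a basis of this size each partner borrows the other's basis functions once the two are close, which lowers the complex and the transition state by a few kcal/mol against the separated molecules (basis-set superposition).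

Your second choice is the method used for the energy, so let us turn to that.

With the saddle point and the minima on both sides kept as optimised at B3LYP-D3(BJ)/def2-SVP, the barrier in electronic energy above the separated molecules in the gas phase comes to 18.6 kcal/mol at B3LYP-D3(BJ)/def2-SVP, 17.9 kcal/mol at B3LYP-D3(BJ)/6-31G(d), 22.2 kcal/mol at B3LYP-D3(BJ)/def2-TZVP, 16.7 kcal/mol at PBE0-D3(BJ)/def2-SVP and 24.3 kcal/mol at ωB97M-V/def2-TZVP. Now take the changes one at a time. For the basis set, with B3LYP-D3(BJ)/def2-SVP as the reference, B3LYP-D3(BJ)/def2-TZVP//B3LYP-D3(BJ)/def2-SVP gives a barrier, counted from the separated molecules, that is 3.6 kcal/mol higher, in electronic energy in the gas phase. For the functional, with B3LYP-D3(BJ)/def2-SVP as the reference, PBE0-D3(BJ)/def2-SVP//B3LYP-D3(BJ)/def2-SVP gives a barrier, counted from the separated molecules, that is 1.9 kcal/mol lower, in electronic energy in the gas phase. For the other basis set, with B3LYP-D3(BJ)/def2-SVP as the reference, B3LYP-D3(BJ)/6-31G(d)//B3LYP-D3(BJ)/def2-SVP moves the barrier, counted from the separated molecules, by no more than 0.7 kcal/mol, in electronic energy in the gas phase: the two values count as about the same.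

The medium is the last thing to vary. In the first solvent model, the barrier, counted from the separated molecules, rises by 1.1 kcal/mol on the way from the gas phase into a conductor-like polarizable continuum model of acetonitrile, at B3LYP-D3(BJ)/def2-SVP, in electronic energy. Then, the barrier, counted from the separated molecules, moves by 0.3 kcal/mol on the way from the gas phase into the SMD (solvation model based on density) continuum model of acetonitrile, at B3LYP-D3(BJ)/def2-SVP, in electronic energy: the two values count as about the same. Turning to the other solvent, the barrier, counted from the separated molecules, moves by 0.6 kcal/mol on the way from the gas phase into a conductor-like polarizable continuum model of toluene, at B3LYP-D3(BJ)/def2-SVP, in electronic energy: the two values count as about the same. Then, the barrier, counted from the separated molecules, moves by 0.5 kcal/mol on the way from the gas phase into the SMD (solvation model based on density) continuum model of toluene, at B3LYP-D3(BJ)/def2-SVP, in electronic energy: the two values count as about the same.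

That leaves the place where the step leads. The step ends with a reaction energy of -24.7 kcal/mol between the minima at the two ends of the path, in electronic energy at ωB97M-V/def2-TZVP//B3LYP-D3(BJ)/def2-SVP in the gas phase. The calculation also has a reaction energy of -21.6 kcal/mol between the minima at the two ends of the path, in electronic energy at B3LYP-D3(BJ)/def2-SVP in the gas phase. Next comes a reaction energy of -27.9 kcal/mol between the separate, relaxed molecules of the two sides, in electronic energy at ωB97M-V/def2-TZVP//B3LYP-D3(BJ)/def2-SVP in the gas phase.

The blind forecast of -14.0 kcal/mol for the reaction energy in electronic energy between the separate, relaxed molecules of the two sides at ωB97M-V/def2-TZVP//B3LYP-D3(BJ)/def2-SVP in the gas phase proved 13.9 kcal/mol too high.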